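`FC(F)[C:8]#[N+:2][S-:1].COC[C:7](c1ncco1)=[O:5]`

Take the two bonds you have to make, C8-C7 and S1-O5, in this reaction: `FC(F)[C:8]#[N+:2][S-:1].COC[C:7](c1ncco1)=[O:5]>>COC[C@:7]1(c2ncco2)[C:8](C(F)F)=[N:2][S:1][O:5]1`. The step drawn here, read from left to right, is a 1,3-dipolar cycloaddition of a nitrile sulfide to a carbonyl group. This way round is one of two ways in which these two partners could add; calculation alone does not settle which way such partners take in an experiment.

What are the two molecules? On the left you have the nitrile sulfide: C8 carries a difluoromethyl group and is triply bonded to N2, and N2 is bonded to the terminal sulfur S1. The drawing puts the formal positive charge on N2 and the formal negative charge on S1. And the partner? It is a ketone. Its carbonyl carbon C7 is doubly bonded to O5 and bears two groups: a methoxymethyl group and an oxazole ring, attached through the ring carbon that lies between the ring's nitrogen and oxygen.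

What has to give way for the new bonds? No bond breaks outright. The triple bond C8-N2 becomes a double bond, and C7-O5 drops to a single bond. Which atoms meet, then? The nitrile carbon C8 bonds to the carbonyl carbon C7, and the sulfur S1 bonds to the carbonyl oxygen O5.

What is new in the product? You now have a five-membered ring of C7, C8, N2, S1 and O5, and the two formal charges are gone. C7 is a stereocentre, drawn as one configuration, bonded to O5, C8, the methoxymethyl group and the oxazole ring. S1 now links N2 and O5.

Counted from the separated molecules: electronic energies, gas phase, geometries from B3LYP-D3(BJ)/def2-SVP throughout. 18.8 kcal/mol at B3LYP/def2-SVP, 8.3 kcal/mol at B3LYP-D3(BJ)/def2-SVP: this step's barrier moves by -10.5 kcal/mol between the two. The median move among 52 steps of its class computed alike is -7.7 kcal/mol; between -9.1 kcal/mol and -6.0 kcal/mol fall eight of ten moves: this step lies under the lower end of that span. The class's median added to the barrier at B3LYP/def2-SVP estimates the barrier at B3LYP-D3(BJ)/def2-SVP for a next step computed alike, 1.7 kcal/mol being the allowance: in eight of ten cases or more a counted step stayed within the allowance. By themselves this step's two barriers differ by 10.5 kcal/mol; the sum with the median is 11.1 kcal/mol, 2.8 kcal/mol the distance left: outside the allowance. This step is not among the 52 steps counted.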